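Notes on the oxete step, for later. Start at the reactant end of the path, with the closed ring `Fc1cc(F)cc([C@@H:7]2[CH:2]=[C:8](C(F)(F)F)[O:1]2)c1`. The ring in this reactant has four atoms. Going round it by label: O1, C7, C2, C8, and back to O1. C7 carries a hydrogen and the difluorophenyl group, and it is the stereocentre as drawn. C2 carries one hydrogen. C8 carries the trifluoromethyl group. C2-C8 is drawn as the ring's double bond, and O1 stands between C7 and C8 with two single bonds. Neither structure has a formal charge.

The whole step as drawn is `Fc1cc(F)cc([C@@H:7]2[CH:2]=[C:8](C(F)(F)F)[O:1]2)c1>>Fc1cc(F)cc(/[CH:7]=[CH:2]/[C:8](C(F)(F)F)=[O:1])c1`. As drawn, from left to right, this step is a four-electron ring opening of a 2H-oxete.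

Both sides hold the same atoms, one molecule on each side. On the right, O1 is bonded to C8 alone, and the chain runs C7, C2, C8 with no ring left among these atoms. The difluorophenyl group and the trifluoromethyl group stay on their carbons as drawn. O1-C7 breaks. O1-C8 rises to a double bond. C2-C7 rises to a double bond, drawn E. C8-C2 drops to a single bond.

Three things to chase from here: the height of the climb, the place of its top, and what O1-C7 looks like at that top and beyond it. By bond order is meant the Wiberg bond order in the IAO basis. Unless something else is named, an energy here is an electronic energy at B3LYP-D3(BJ)/def2-SVP in the gas phase, and a barrier is counted from the minimum at the reactant end of the path.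

Where does the transition state lie? The transition state comes at 57% of the stretch of the path in which the bonds change. Look at O1-C7 there: 57% into the stretch of the path in which the bonds change, the electronic energy at B3LYP-D3(BJ)/def2-SVP in the gas phase stands at 16.7 kcal/mol above the minimum at the reactant end of the path; O1-C7 is 1.99 Å long (bond order 0.49).

How high is the barrier on the way from this ring to the open chain? The climb comes out as a barrier of 16.7 kcal/mol in electronic energy above the minimum at the reactant end of the path at B3LYP-D3(BJ)/def2-SVP in the gas phase. Beside it stands a barrier of 21.0 kcal/mol in electronic energy above the minimum at the reactant end of the path at ωB97M-V/def2-TZVP//B3LYP-D3(BJ)/def2-SVP in the gas phase.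

How far has the bond change come at the transition state? Judged by how far the bond change has come at the transition state, 50% (under 40% early, over 60% late), the transition state is central; the per cent of the stretch says where it lies on the way, which is another measure. And where along the stretch does O1-C7 reach its midpoint? O1-C7 reaches half of its change at 57% of the stretch of the path in which the bonds change. Along the path the bonds change in one stage.

How much of O1-C7 remains toward the close of the stretch? 95% into the stretch of the path in which the bonds change, the electronic energy at B3LYP-D3(BJ)/def2-SVP in the gas phase stands at 6.0 kcal/mol above the minimum at the reactant end of the path; O1-C7 is 2.27 Å long (bond order 0.13).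

The point at 95% of that stretch is not the path's end: its energy stands 38.5 kcal/mol above the minimum at the product end of the path. The step has a reaction energy in electronic energy between the minima at the two ends of the path at B3LYP-D3(BJ)/def2-SVP in the gas phase that comes to -32.5 kcal/mol.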